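`C=C/[CH:6]=[N+:4](/C)[O-:9].C1CC1[C:7]#[CH:8]>>C=C[C@@H:6]1[N:4](C)[O:9][CH:8]=[C:7]1C1CC1`

`C=C/[CH:6]=[N+:4](/C)[O-:9].CO[C:7]#[CH:8]>>C=C[C@@H:6]1[N:4](C)[O:9][CH:8]=[C:7]1OC`

One class holds both reactions shown: taken from left to right as drawn, either one is a 1,3-dipolar cycloaddition of a nitrone to an alkyne.

The single change between the two structures is the group on C7: a cyclopropyl group in the cyclopropyl member, and a methoxy group, attached through its oxygen, in the methoxy member. On the left-hand side of each reaction stand two molecules. One is the same nitrone in both members, with C6 doubly bonded to N4, a positive formal charge on N4 and a negative formal charge on O9. The other is a terminal alkyne, with C7 triply bonded to C8 and a hydrogen on C8. On the right-hand side stands one neutral molecule. It has two bonds that the left-hand side lacks, C6-C7 and O9-C8, and these close a ring of five atoms: C6, N4, O9, C8 and C7. C6-N4 drops to a single bond, and C7-C8 is a double bond in the ring. No link between two atoms is lost, and C6 is a stereocentre as drawn. The changed group stands directly on C7 on both sides, an atom whose bonds change. On the left-hand side C7 is the substituted end of the alkyne; on the right-hand side it is a ring atom bonded to C6 and C8.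

Either member's reaction energy is a difference between the separate, relaxed molecules of the two sides: right-hand side less left-hand side; two reaction energies within 1.0 kcal/mol of each other are too close to call; otherwise the more negative one is named as the lower; what is compared throughout is the electronic reaction energy in the gas phase; at neither level is a structure relaxed again: reactants and products stand as optimised at B3LYP-D3(BJ)/def2-SVP.

At B3LYP-D3(BJ)/def2-SVP, -41.5 kcal/mol is computed as the reaction energy of the cyclopropyl member, -46.1 kcal/mol as that of the methoxy member, so that the methoxy member lies 4.6 kcal/mol lower.

Taken at B3LYP-D3(BJ)/def2-TZVP, the reaction energy is -34.1 kcal/mol in the cyclopropyl member's case and -38.9 kcal/mol in the methoxy member's: a difference of 4.8 kcal/mol, and the methoxy member lies lower.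

The difference, the methoxy member's reaction energy less the cyclopropyl member's, is itself a reaction energy: that of a formal exchange, the methoxy member's reaction run forwards and the cyclopropyl member's run backwards.

As the level changes, the cyclopropyl member's reaction energy shifts by +7.4 kcal/mol, the methoxy member's by +7.2 kcal/mol; that takes the difference from -4.6 kcal/mol to -4.8 kcal/mol: a change of 0.2 kcal/mol.

The count for this class covers 482 pairs built from 461 reactions: 0.6 kcal/mol is the median size of a difference's change, 7.5 kcal/mol that of a reaction energy's shift; in eight pairs out of ten the change is 1.1 kcal/mol or less; of 315 pairs with a lower member at B3LYP-D3(BJ)/def2-SVP, that member is still the lower at B3LYP-D3(BJ)/def2-TZVP in 285, the other one in none, and the call is too close in 30; this pair was itself counted for the class.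

If a pair is a new one of this class, carry the difference at B3LYP-D3(BJ)/def2-SVP over unchanged; eight times out of ten the difference at B3LYP-D3(BJ)/def2-TZVP lies within 1.1 kcal/mol of that; the ranking is kept in 285 of 315 ranked pairs; single reaction energies are shifted at least twice as much, 7.5 kcal/mol against 0.6 kcal/mol in the median; the accuracy of either level is not what these counts test.

This pair: a change of 0.2 kcal/mol in the difference, within the 1.1 kcal/mol that covers eight pairs in ten; at B3LYP-D3(BJ)/def2-SVP as at B3LYP-D3(BJ)/def2-TZVP, the lower reaction energy belongs to the methoxy member.

How often such an estimate holds was counted on some computed cases of the class; for further cases it may hold less often.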